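`FC(F)(F)O/[CH:6]=[CH:4]/[CH2:1][SiH3:8]`

A: The silyl group sits on C1, a methylene carbon bonded to C4. C4 is double-bonded to C6, and C6 carries the trifluoromethoxy group through its oxygen. The step as drawn is `FC(F)(F)O/[CH:6]=[CH:4]/[CH2:1][SiH3:8]>>FC(F)(F)O[C@H:6]([CH:4]=[CH2:1])[SiH3:8]`.

B: What changes between the two sides?

A: As drawn, from left to right, this step is a 1,3-silyl shift of an allylsilane.

A: Si8-C6 forms and Si8-C1 breaks. C1-C4 rises to a double bond and C4-C6 drops to a single bond. On the right, C6 carries both the silyl group and the trifluoromethoxy group.

B: Then the questions are these. How high is the saddle point above the reactant? Which number do we mean by "the barrier"? How far does that number move with the kind of energy, with the level and with the medium? And where does the step end up?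

A: Fix the terms: energies are given in electronic energy at ωB97M-V/def2-TZVP//B3LYP-D3(BJ)/def2-SVP in the gas phase, unless something else is named, and a barrier is counted from the reactant at its lowest located minimum. The calculation finds a barrier in electronic energy above the reactant at its lowest located minimum at ωB97M-V/def2-TZVP//B3LYP-D3(BJ)/def2-SVP in the gas phase that comes to 52.1 kcal/mol.

B: Add the zero-point energy.

A: That step brings a barrier in electronic energy with zero-point energy above the reactant at its lowest located minimum at ωB97M-V/def2-TZVP//B3LYP-D3(BJ)/def2-SVP in the gas phase that comes to 50.9 kcal/mol.

B: Enthalpy?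

A: Here we have a barrier in enthalpy above the reactant at its lowest located minimum at ωB97M-V/def2-TZVP//B3LYP-D3(BJ)/def2-SVP in the gas phase that comes to 50.4 kcal/mol.

B: And free energy?

A: The harmonic treatment yields a barrier in free energy (harmonic, 1 atm) above the reactant at its lowest located minimum at ωB97M-V/def2-TZVP//B3LYP-D3(BJ)/def2-SVP in the gas phase that comes to 52.3 kcal/mol.

B: What happens to the low modes?

A: In the treatment after Grimme, each vibration's entropy lies between that of a harmonic oscillator and that of a free rotor, the softer the vibration the closer to the rotor, while zero-point energy and enthalpy stay harmonic. With it we get a barrier in free energy (low modes after Grimme, 1 atm) above the reactant at its lowest located minimum at ωB97M-V/def2-TZVP//B3LYP-D3(BJ)/def2-SVP in the gas phase that comes to 51.8 kcal/mol.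

B: Now the standard state.

A: The harmonic case then shows a barrier in free energy (harmonic, 1 M) above the reactant at its lowest located minimum at ωB97M-V/def2-TZVP//B3LYP-D3(BJ)/def2-SVP in the gas phase that comes to 52.3 kcal/mol. Its counterpart after Grimme is a barrier in free energy (low modes after Grimme, 1 M) above the reactant at its lowest located minimum at ωB97M-V/def2-TZVP//B3LYP-D3(BJ)/def2-SVP in the gas phase that comes to 51.8 kcal/mol.

B: Keep the geometries and change the level. What comes out?

A: Side by side, with the saddle point and the minima on both sides kept as optimised at B3LYP-D3(BJ)/def2-SVP, the barrier in electronic energy above the reactant at its lowest located minimum in the gas phase comes to 53.7 kcal/mol at B3LYP-D3(BJ)/def2-SVP, 54.6 kcal/mol at B3LYP/6-31G(d), 52.0 kcal/mol at M06-2X/6-31G(d), 49.7 kcal/mol at PBE0-D3(BJ)/def2-TZVP and 52.1 kcal/mol at ωB97M-V/def2-TZVP.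

B: What does a continuum around the molecule do?

A: For the first model, going from the gas phase to the SMD (solvation model based on density) continuum model of acetonitrile at B3LYP-D3(BJ)/def2-SVP, in electronic energy, moves the barrier, counted from the reactant at its lowest located minimum, by 0.6 kcal/mol, which counts as about the same. For the second, going from the gas phase to the SMD (solvation model based on density) continuum model of toluene at B3LYP-D3(BJ)/def2-SVP, in electronic energy, moves the barrier, counted from the reactant at its lowest located minimum, by 0.1 kcal/mol, which counts as about the same.

B: Where does the step lead?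

A: The step has a reaction energy of 5.0 kcal/mol in electronic energy between the minima at the two ends of the path at ωB97M-V/def2-TZVP//B3LYP-D3(BJ)/def2-SVP in the gas phase. The path shows a reaction energy of 5.2 kcal/mol in electronic energy between the minima at the two ends of the path at B3LYP-D3(BJ)/def2-SVP in the gas phase.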